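Only the drawings are certain at the start, and the drawings come first. One member is the (trimethylsilyl)methyl compound, `C[Si](C)(C)C/[CH:8]=[CH:5]\[CH2:1][O:3][C:4]#[N:2]>>C[Si](C)(C)C[C@H:8]([CH:5]=[CH2:1])[N:2]=[C:4]=[O:3]`, and the other is the isopropoxy compound, `CC(C)O/[CH:8]=[CH:5]\[CH2:1][O:3][C:4]#[N:2]>>CC(C)O[C@@H:8]([CH:5]=[CH2:1])[N:2]=[C:4]=[O:3]`. What sits on the reacting atoms? In both, C1 carries O3, O3 carries C4, and C4 is joined to N2 by a triple bond. C5 and C1 carry nothing beyond hydrogen. The one group that differs stands on C8, an atom that gains a bond. In one member, oxygen sits directly on C8; in the other, a methylene carbon sits there, with silicon one atom further off. Which bonds must change? N2-C8 forms and O3-C1 breaks, while C1-C5 and O3-C4 rise to double bonds, N2-C4 drops to a double bond and C5-C8 drops to a single bond. At the transition state the reacting atoms form a ring of six atoms.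

What would the change on C8 do to the barrier? A forecaster saw only the structures and reasoned from them. The forecaster reasoned that the three-carbon allyl portion would carry partial positive charge at its ends, C1 and C8. It reasoned that anything stabilizing such charge at C8 should lower the barrier. The isopropoxy group should do this directly through an oxygen lone pair. The (trimethylsilyl)methyl group should do it through its carbon-silicon bond, and the forecaster judged that help to be weaker. The forecaster concluded that the isopropoxy member would have the lower barrier, and it guessed a size for the gap.

Unless something else is named, an energy here is an electronic energy at ωB97M-V/def2-TZVP on geometries from B3LYP-D3(BJ)/def2-SVP in the gas phase and a barrier is counted from the reactant at its lowest located minimum. The blind forecast that the isopropoxy member would have the lower barrier holds: the barrier in electronic energy above the reactant at its lowest located minimum at ωB97M-V/def2-TZVP//B3LYP-D3(BJ)/def2-SVP in the gas phase for the isopropoxy member, 13.1 kcal/mol, is lower than that for the (trimethylsilyl)methyl member, 17.4 kcal/mol. And the size of the gap? The blind forecast of 4.0 kcal/mol for the gap by which the isopropoxy member would lie below the other, both barriers taken in electronic energy above the reactant at its lowest located minimum at ωB97M-V/def2-TZVP//B3LYP-D3(BJ)/def2-SVP in the gas phase, came out 0.3 kcal/mol too small, which counts as a hit. Stated from one member to the other, the barrier in electronic energy above the reactant at its lowest located minimum at ωB97M-V/def2-TZVP//B3LYP-D3(BJ)/def2-SVP in the gas phase of the (trimethylsilyl)methyl member lies 4.3 kcal/mol above that of the isopropoxy member.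

What has to be known about each transition state? By bond order is meant the Wiberg bond order in the IAO basis, by charge the IAO charge, at B3LYP-D3(BJ)/def2-SVP. The group stands on C8. The bond to ask about now is N2-C8. N2-C8 at the transition state of the (trimethylsilyl)methyl member, 2.56 Å, is shorter than that bond at the transition state of the isopropoxy member, 2.71 Å. Next comes the bond that breaks, O3-C1, with the two atoms it joins. The two members are about the same in the O3-C1 distance, the charge on O3 and the charge on C1, all at the transition state. Within each member, how far has each bond come? At the transition state of the (trimethylsilyl)methyl member, O3-C1 is further along than N2-C8, and at the transition state of the isopropoxy member, N2-C8 is less advanced than O3-C1. Where do the saddle points sit on the path? The transition state is early in both members.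

Now the two ends of the new bond. The charge on C8 at the transition state of the (trimethylsilyl)methyl member, 0.02 e, is more negative than that at the transition state of the isopropoxy member, 0.19 e, and the charge on N2 at the transition state of the isopropoxy member, -0.46 e, is more negative than that at the transition state of the (trimethylsilyl)methyl member, -0.42 e. Where does the step end? The reaction energy in electronic energy between the reactant and the product, each at its lowest located minimum at ωB97M-V/def2-TZVP//B3LYP-D3(BJ)/def2-SVP in the gas phase for the (trimethylsilyl)methyl member, -24.6 kcal/mol, is lower than that for the isopropoxy member, -23.0 kcal/mol. How far do the barriers hang on the method? The barrier in electronic energy above the reactant at its lowest located minimum at B3LYP-D3(BJ)/def2-SVP in the gas phase for the (trimethylsilyl)methyl member, 14.4 kcal/mol, is higher than that for the isopropoxy member, 9.3 kcal/mol.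

Does the N2-C8 distance at the transition state go along with the barrier here?

In this pair the lower barrier in electronic energy above the reactant at its lowest located minimum at ωB97M-V/def2-TZVP//B3LYP-D3(BJ)/def2-SVP in the gas phase goes with the longer N2-C8 distance at the transition state.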